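Which bonds change in `C/[N:3]=[CH:6]/[C:7](C(F)F)=[N+:1]=[N-:9]>>C[n:3]1[cH:6][c:7](C(F)F)[n:1][n:9]1`, and how high is the barrier of this step? In the reactant `C/[N:3]=[CH:6]/[C:7](=[N+:1]=[N-:9])C(F)F`, N3 carries a methyl group and is double-bonded to C6, which bears one hydrogen. C7, the neighbour of C6, carries the difluoromethyl group and the diazo unit, whose inner nitrogen N1 has the positive formal charge and whose terminal nitrogen N9 has the negative one. As drawn, from left to right, this step is a ring closure of an alpha-diazoimine to a 1,2,3-triazole. The atoms N3, C6, C7, N1 and N9 form an open chain, and the new bond N3-N9 closes that chain into a five-membered ring. C6-C7 rises to a double bond, and N3-C6 and C7-N1 drop to single bonds. In the product `C[n:3]1[cH:6][c:7](C(F)F)[n:1][n:9]1`, N3 bears the methyl group, C6 and N9, and both formal charges are gone. One level throughout, B3LYP-D3(BJ)/def2-SVP, geometries and harmonic frequencies included; 298.15 K, an ideal gas at 1 atm; in this class one molecule passes through the saddle point; each barrier is taken from the minimum at the reactant end of the path. Three terms lead from the electronic barrier to the free energy of activation: zero-point energy, thermal enthalpy, and minus the temperature times the entropy, each as a change. This step has an electronic barrier of 6.3 kcal/mol; in free energy it stands at 6.5 kcal/mol: a correction of +0.2 kcal/mol. Taken alone the entropy term amounts to +0.9 kcal/mol; with one molecule, translation is kept and rotation nearly so, and what changes is vibration. Counted over 38 of the class's steps, the correction has a median of +0.8 kcal/mol; the middle four fifths reach from +0.2 kcal/mol to +1.1 kcal/mol; the step told here lies at the lower end of that range. With only the electronic barrier of a further step in hand: add 0.8 kcal/mol, keep 0.6 kcal/mol as margin; at least four of five counted steps lay inside. Tried on this step: 6.3 kcal/mol and 0.8 kcal/mol add up to 7.1 kcal/mol; the calculation gives 6.5 kcal/mol: 0.6 kcal/mol off, inside the margin.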